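`C[C:7](C)=[CH:2][C:5](=[O:1])[NH:3]O`

Two bonds carry this rearrangement: N3-C7 forms and N3-C5 breaks. In the reactant `C[C:7](C)=[CH:2][C:5](=[O:1])[NH:3]O`, the nitrogen N3, which bears a hydroxy group and one hydrogen, is attached to the carbonyl carbon C5. C5 is bonded in turn to C2, and C2 is doubly bonded to C7, the carbon that holds the two methyl groups. In the product `C[C:7](C)([CH:2]=[C:5]=[O:1])[NH:3]O`, N3 stands on C7, and the chain that remains is a cumulated unit running from C2 through C5 to O1. The drawn structures show the accompanying changes in the carbon skeleton. C7-C2 drops to a single bond. C5-C2 rises to a double bond. The nitrogen thus moves from one end of a three-carbon chain to the other, and at the saddle point the reacting atoms N3, C5, C2 and C7 form a ring of four atoms.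

The saddle point and the minima on either side of it were optimised at B3LYP-D3(BJ)/def2-SVP in the gas phase; each other level discussed below is a single point on those geometries. Two questions are open. How high is the barrier for this shift of the nitrogen? And how much does that number move when the level is changed while the geometries are kept?

A convention is needed before any energy is quoted: what follows is electronic energy at B3LYP-D3(BJ)/def2-SVP in the gas phase wherever nothing else is named, with each barrier counted from the minimum at the reactant end of the path. For the step as optimised, the calculation gives a barrier of 49.0 kcal/mol in electronic energy above the minimum at the reactant end of the path at B3LYP-D3(BJ)/def2-SVP in the gas phase. The same structures, evaluated next with the related level that stands beside it, yield a barrier of 50.0 kcal/mol in electronic energy above the minimum at the reactant end of the path at B3LYP/def2-SVP//B3LYP-D3(BJ)/def2-SVP in the gas phase. The third level treated here gives a barrier of 49.0 kcal/mol in electronic energy above the minimum at the reactant end of the path at ωB97M-V/def2-TZVP//B3LYP-D3(BJ)/def2-SVP in the gas phase.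

The energy of the product end of the path is a separate matter. For it the calculation gives a 20.7 kcal/mol reaction energy in electronic energy between the minima at the two ends of the path at B3LYP-D3(BJ)/def2-SVP in the gas phase. Next comes a 21.9 kcal/mol reaction energy in electronic energy between the minima at the two ends of the path at B3LYP/def2-SVP//B3LYP-D3(BJ)/def2-SVP in the gas phase. The third value is a 17.1 kcal/mol reaction energy in electronic energy between the minima at the two ends of the path at ωB97M-V/def2-TZVP//B3LYP-D3(BJ)/def2-SVP in the gas phase.

What remains is the shift of the barrier against the level of the geometries themselves, and the calculation finds that, in electronic energy in the gas phase, the change from B3LYP-D3(BJ)/def2-SVP to ωB97M-V/def2-TZVP//B3LYP-D3(BJ)/def2-SVP moves the barrier, counted from the minimum at the reactant end of the path, by 0.0 kcal/mol, which counts as about the same.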